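Bonds to make in `CS[CH:5]=[C:6]=O.C[C:8]1=[CH:7]C1>>CS[C@@H:5]1[C:6](=O)[C@H:7]2C[C@@:8]12C`: C5-C8 and C6-C7, both new carbon-carbon bonds. C5-C6 drops to a single bond, and C7-C8 drops to a single bond. Nothing is drawn as breaking outright. The step drawn here, read from left to right, is a [2+2] cycloaddition of a ketene with an alkene to a cyclobutanone.

Going through the pieces. The ketene is `CS[CH:5]=[C:6]=O`. Its heavy atoms run in one chain: methyl carbon, sulfur, C5, C6, oxygen. C5 carries one hydrogen and the methylthio group, so the sulfur is attached directly to a reacting atom. C6 carries no hydrogen. Its only neighbours are C5 and the oxygen, and that carbon-oxygen double bond survives into the product, where C6 is the ketone carbon.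

The alkene is `C[C:8]1=[CH:7]C1`, a three-membered ring with its double bond between C7 and C8. C8 carries a methyl group, C7 carries one hydrogen, and the third ring atom is a methylene carbon bonded to both. So the two alkene carbons differ: one has the methyl group, the other a hydrogen.

Now the connections. C5, the sulfur-bearing end of the ketene, bonds to C8, the methyl-bearing ring carbon. C6, the carbonyl carbon, bonds to C7, the ring carbon with the hydrogen. That gives `CS[C@@H:5]1[C:6](=O)[C@H:7]2C[C@@:8]12C`, whose four-membered ring runs C5, C6, C7, C8 and closes through the new C5-C8 bond. The three-membered ring is still there: the methylene carbon still bridges C7 and C8, so the C7-C8 bond is shared by the two rings.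

Tally of what each ring atom holds in the product. C5 has its hydrogen and the methylthio group. C6 has the ketone oxygen. C7 has its hydrogen and the methylene carbon. C8 has the methyl group and the methylene carbon, and no hydrogen at all: its four neighbours are C5, C7, the methylene carbon and the methyl carbon. C5, C7 and C8 are stereocentres as drawn; C6 is not. Neighbouring ring atoms C5 and C8 therefore carry the two substituents brought in by the partners, the methylthio group and the methyl group.

Energies are electronic, at B3LYP-D3(BJ)/def2-SVP in the gas phase, counted from the complex of the two partners; how far a bond has come means the share made of its change in Wiberg bond order between the path's two ends. 14.1 kcal/mol is the barrier, -46.6 kcal/mol the reaction energy. The saddle point has C5-C8 at 2.85 Å (bond order 0.11) and C6-C7 at 1.93 Å (bond order 0.41). 26%: so far, on the mean, the two forming bonds have come at the saddle point; over 53 steps of the class, computed alike, the median is 41%, and the middle eight tenths run from 26% to 49%: this step lies at the lower edge of that span, within a point of its end. These steps split at their median reaction energy, -28.4 kcal/mol: the more downhill half has its saddle points at a median of 30%, the other half at 47%: in this class the bonds have come less far at the saddle points of the more downhill steps; this step is of the more downhill half. Its class beside two others computed alike, in the order of their median reaction energies; each gives that median and the median of how far the bonds have come at the saddle points: 1,461 steps of the kind a 1,3-dipolar cycloaddition of a nitrile oxide to an alkene: -34.6 kcal/mol, 26%; this step's own class, 53 steps: -28.4 kcal/mol, 41%; 71 steps of the kind a 1,3-dipolar cycloaddition of nitrous oxide to an alkene: +0.9 kcal/mol, 42%. Over the steps of this step's class the bond in C5-C8's place is the further along at the saddle point in 0 of every 100, the one in C6-C7's place in 100; in 0 the two are level or no call can be made; in this step C6-C7 is the further along. A next step of this step's class has 15 points to allow for around the class's median: eight of ten or more of its steps keep within that; less far the more downhill that next step is. At the more reliable ωB97M-V/def2-TZVP the median reaction energy for the 1,3-dipolar cycloaddition of a nitrile oxide to an alkene would be about -45 kcal/mol in place of -34.6 kcal/mol. At ωB97M-V/def2-TZVP the median reaction energy for the 1,3-dipolar cycloaddition of nitrous oxide to an alkene would be about -5 kcal/mol in place of +0.9 kcal/mol, so over half of the steps counted for it are downhill, not uphill.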